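Which bonds change, and between which labelled atoms, in the step `COC(=O)[C@@:6]12[C@@H](Cl)C[C@@H:2]([CH:9]=[CH:7]1)[O:3][C:8]2=O>>COC(=O)[C:6]1=[CH:7][CH:9]=[CH:2]C[C@@H]1Cl.O=[C:8]=[O:3]`?

The bridgehead C6 of `COC(=O)[C@:6]12[CH:7]=[CH:9][C@H:2](C[C@@H]1Cl)[O:3][C:8]2=O` carries the methyl ester group, the carbon next to it carries chlorine, and the bridgehead C2 carries one hydrogen. Three bridges of two atoms each run between C6 and C2: the alkene carbons C7 and C9, the lactone unit of C8 and O3, and the chlorine-bearing carbon with its methylene neighbour. As drawn, from left to right, this step is a retro-Diels-Alder loss of carbon dioxide from the bicyclic adduct of a 2-pyrone and an alkene.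

Two bonds break: C6-C8 and C2-O3. The lactone unit leaves as `O=[C:8]=[O:3]`. O3-C8 rises to a double bond. C6-C7 rises to a double bond, C9-C2 rises to a double bond, and C7-C9 drops to a single bond. The other product, `COC(=O)[C:6]1=[CH:7][CH:9]=[CH:2]C[C@@H]1Cl`, is a cyclohexadiene whose diene runs C6, C7, C9, C2, with the ester group on its end C6; the chlorine-bearing carbon and the methylene carbon complete its six-membered ring.

Every barrier here is an electronic energy at B3LYP-D3(BJ)/def2-SVP; no structure was relaxed in a solvent model: each such model acts on the gas-phase geometries as they are; every barrier is taken from the reactant at its lowest located minimum. In the gas phase this step's barrier is 28.0 kcal/mol; in a conductor-like polarizable continuum model of acetonitrile it is 26.2 kcal/mol, a shift of -1.8 kcal/mol with the change of medium. Looking at all 400 counted steps of this class, the barrier shifts by a median of -1.8 kcal/mol, in eight of ten steps by -2.4 kcal/mol to -0.8 kcal/mol; this step is one of the counted; it lies within that span. If a further step of this class is in question, take 1.8 kcal/mol off its barrier in the gas phase to estimate the one in the conductor-like model of acetonitrile, plus or minus 1.0 kcal/mol, the span's greatest distance from the median; the margin speaks of the shift alone and leaves open whether the continuum model is right; with 1.0 kcal/mol of margin on 1.8 kcal/mol, eight cases of ten share the sign of the shift, while its size runs from -2.4 kcal/mol to -0.8 kcal/mol. For the step at hand, 28.0 kcal/mol less 1.8 kcal/mol gives 26.2 kcal/mol, the very value computed in the conductor-like model of acetonitrile, to the tenth; the barrier in the gas phase, left as it is, lies 1.8 kcal/mol from the value computed in the conductor-like model of acetonitrile.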